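`C[C:5][Cl:3].C[SiH:8](C)c1cccc(Cl)c1`

C5-Si8 forms, C5-H8 forms and Si8-H8 breaks in `C[C:5][Cl:3].C[SiH:8](C)c1cccc(Cl)c1>>C[C@@H:5]([Cl:3])[Si:8](C)(C)c1cccc(Cl)c1`. The step drawn here, read from left to right, is an insertion of a singlet carbene into the Si-H bond of a hydrosilane. The carbene on the left is chloro(methyl)carbene: its carbon C5 carries just two groups, a methyl group and the chlorine Cl3, and has no hydrogen on it. The hydrosilane partner has four groups on Si8: two methyl groups, a benzene ring and the hydrogen H8. That ring has a chlorine of its own, meta to Si8. One carbene and one silane give a single product, `C[C@@H:5]([Cl:3])[Si:8](C)(C)c1cccc(Cl)c1`, with no by-product drawn. On the product side H8 has passed from Si8 to C5. C5 now holds four different groups: the methyl group, Cl3, the former H8 and the silyl group. It is a stereocentre, and the drawing gives it one configuration. Si8 ends up with four carbons around it, the two methyl carbons, the ring carbon and C5. By reaction energy is meant the difference between the separate, relaxed molecules of the two sides; all energies are electronic energies in the gas phase; one set of geometries, optimised at B3LYP-D3(BJ)/def2-SVP, serves both levels. At B3LYP-D3(BJ)/def2-SVP this step's reaction energy is -95.5 kcal/mol; at ωB97M-V/def2-TZVP it is -91.9 kcal/mol: a shift of +3.6 kcal/mol. Over 39 counted steps of this class, the median shift is +2.9 kcal/mol and eight of ten fall between +1.6 kcal/mol and +3.8 kcal/mol; this step is among those counted and lies inside that span. Given a further step of the class, the class's rule gives its reaction energy at ωB97M-V/def2-TZVP as the one at B3LYP-D3(BJ)/def2-SVP plus 2.9 kcal/mol, give or take 1.3 kcal/mol, that span's farthest reach from its median; the margin tells how well the one level can stand in for the other in this class, not how accurate either is. For this step the rule yields -95.5 kcal/mol plus 2.9 kcal/mol, that is -92.6 kcal/mol, where ωB97M-V/def2-TZVP gives -91.9 kcal/mol; 0.7 kcal/mol apart, inside the margin.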